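Two bonds have to be made and one broken in `Clc1cccc(C[C:1]#[CH:2])c1.Cl[B:3](Cl)[Cl:5]>>Clc1cccc(C/[C:1](=[CH:2]/[Cl:5])[B:3](Cl)Cl)c1`: C1-B3 and C2-Cl5 form, and B3-Cl5 breaks. C1 carries the methylene link to the benzene ring, and C2 is the alkyne end that keeps its hydrogen. C1-C2 is drawn triple on the left and double on the right. B3 keeps its other two chlorines, and the chlorine on the benzene ring is drawn the same on both sides. The step drawn here, read from left to right, is a haloboration of an alkyne, boron and the halogen adding to one side over four centres.

When I plan a reaction from a computed barrier, the first thing I check is the level behind the number. The saddle point and the minima on both sides of it were optimised at B3LYP-D3(BJ)/def2-SVP, and each further level is a single point on those same structures. How high is the barrier for this step? How far does that number differ from one level to the next? And what is the reaction energy at each level? The setting, unless another is named: electronic energy, B3LYP-D3(BJ)/def2-SVP, the gas phase, with a barrier measured from the separated molecules.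

The shifts come before the barriers, each one counted from the level of the geometry. The first case changes both the dispersion term and the basis set: going from B3LYP-D3(BJ)/def2-SVP to B3LYP/6-31G(d)//B3LYP-D3(BJ)/def2-SVP, in electronic energy in the gas phase, raises the barrier, counted from the separated molecules, by 10.1 kcal/mol. Next comes the dispersion term on its own: at B3LYP-D3(BJ)/def2-SVP, in electronic energy, the D3(BJ) dispersion term lowers the barrier, counted from the separated molecules, by 10.5 kcal/mol. The next two cases keep the dispersion term and change the basis set. For the first of them, going from B3LYP-D3(BJ)/def2-SVP to B3LYP-D3(BJ)/6-31G(d)//B3LYP-D3(BJ)/def2-SVP, in electronic energy in the gas phase, moves the barrier, counted from the separated molecules, by 0.4 kcal/mol: the two values count as about the same. For the second, going from B3LYP-D3(BJ)/def2-SVP to B3LYP-D3(BJ)/def2-TZVP//B3LYP-D3(BJ)/def2-SVP, in electronic energy in the gas phase, raises the barrier, counted from the separated molecules, by 4.8 kcal/mol. Last comes the move to another functional and another basis set: going from B3LYP-D3(BJ)/def2-SVP to M06-2X/6-31G(d)//B3LYP-D3(BJ)/def2-SVP, in electronic energy in the gas phase, raises the barrier, counted from the separated molecules, by 3.6 kcal/mol.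

Now the barriers themselves, starting from the level of the geometry and then taking the levels in the same order. Keeping the structures of the saddle point and of the minima on both sides as B3LYP-D3(BJ)/def2-SVP gave them, the barrier in electronic energy above the separated molecules in the gas phase is 13.0 kcal/mol at B3LYP-D3(BJ)/def2-SVP, 23.1 kcal/mol at B3LYP/6-31G(d), 23.5 kcal/mol at B3LYP/def2-SVP, 12.6 kcal/mol at B3LYP-D3(BJ)/6-31G(d), 17.8 kcal/mol at B3LYP-D3(BJ)/def2-TZVP and 16.6 kcal/mol at M06-2X/6-31G(d).

The reaction energies come in that order too. Starting from the geometry's own level, the calculation arrives at a reaction energy of -21.7 kcal/mol in electronic energy between the separate, relaxed molecules of the two sides at B3LYP-D3(BJ)/def2-SVP in the gas phase. The next two levels give a reaction energy of -15.3 kcal/mol in electronic energy between the separate, relaxed molecules of the two sides at B3LYP/6-31G(d)//B3LYP-D3(BJ)/def2-SVP in the gas phase and a reaction energy of -12.9 kcal/mol in electronic energy between the separate, relaxed molecules of the two sides at B3LYP/def2-SVP//B3LYP-D3(BJ)/def2-SVP in the gas phase. After those stand a reaction energy of -24.1 kcal/mol in electronic energy between the separate, relaxed molecules of the two sides at B3LYP-D3(BJ)/6-31G(d)//B3LYP-D3(BJ)/def2-SVP in the gas phase and a reaction energy of -18.4 kcal/mol in electronic energy between the separate, relaxed molecules of the two sides at B3LYP-D3(BJ)/def2-TZVP//B3LYP-D3(BJ)/def2-SVP in the gas phase. For the remaining level, the calculation has a reaction energy of -21.1 kcal/mol in electronic energy between the separate, relaxed molecules of the two sides at M06-2X/6-31G(d)//B3LYP-D3(BJ)/def2-SVP in the gas phase.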